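Here is the step for today's class: `n1ccc(CCC([C@H](Nc2ccc(C)cc2Cl)c2[c:2](cccc2)[CH:5]=[CH2:1])=O)cc1.C[N:3]([CH2:4])C>>c1cc(N[C@@H](C(=O)CCc2ccncc2)c2[c:2](cccc2)[CH:5][CH2:1][CH2:4][N:3](C)C)c(cc1C)Cl`. The forecaster thought on first sight that the carbon radical should attack the unsubstituted vinyl carbon C1 and leave the unpaired electron on C5. What happens here is an addition of a carbon radical at the methylene end of a vinyl arene.

What can you read off the drawing yourself? C4 of the radical is bonded to N3, which carries two methyl groups. C1 is the methylene end of the vinyl group, C5 is its other carbon, and C2 is the ring carbon that bears C5. The next ring carbon carries the side chain with the ketone and the secondary amine. The bond C1-C4 forms.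

What would decide the height of the barrier? The forecaster reasoned that the new radical at C5 should delocalise into the ring. It argued that the nitrogen lone pair should stabilise the incoming radical and that some of this stabilisation would be lost at the saddle point. That should give a barrier above that of a simple alkyl radical. The forecaster expected the ortho side chain to twist the vinyl group partly out of the ring plane, and that twist should weaken the conjugation and raise the barrier slightly. C1 was thought to be remote from that side chain, so direct penalties there should be small.

One more thing would weigh on the barrier. The forecaster pictured the large substrate binding the radical through its pyridine ring, ketone and aryl groups before reaction. Some of that binding should be given up at the transition state, which would put the barrier above the value expected from separated partners.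

And the forming bond? The forecaster judged the step to be clearly exothermic, so the transition state should be early. An early transition state should leave C1-C4 long.

Now to the calculation. Energies and structures come from OrbMol v2, which is a neural network potential. For everything below, gas-phase electronic energy is meant, counted from the two partners' complex.

How high does the barrier lie? The computation yields a 4.8 kcal/mol barrier. The blind forecast of 8.0 kcal/mol for the barrier was 3.2 kcal/mol too high. And the energy of the whole step? It comes out as a -21.1 kcal/mol reaction energy, between the path's two minima. The start is one located arrangement of the partners, in one conformer, which need not be the lowest.

Now the bonds, one structure at a time. Begin with C1-C5 at 1.33 Å at the start of the path, C5-C2 measuring 1.48 Å at the path's reactant end and N3-C4 measuring 1.37 Å at the path's reactant end. Set beside these C1-C5 measuring 1.49 Å at the product end of the path, C5-C2 measuring 1.41 Å at the end of the path and N3-C4 measuring 1.45 Å at the product end. The carbon-carbon bond that forms comes with a C1-C4 separation of 1.56 Å at the product end. Then come C1-C5 measuring 1.36 Å in the transition state, C5-C2 measuring 1.46 Å at the saddle point and N3-C4 measuring 1.36 Å at the saddle. And the forming bond itself? You find C1-C4 of length 2.37 Å at the saddle point. The guess of 2.31 Å for C1-C4 turned out 0.06 Å too short. The potential mimics ωB97M-V/def2-TZVPD.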